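How much does the barrier of this step depend on the level of theory I pick?

Begin with the bonds. In `O=CC/[C:2]([CH2:7]C=O)=[O+:4]/[O-:9]>>O=CC/[C:2](=[CH:7]\C=O)[O:4][OH:9]`, H7-O9 has to form and H7-C7 has to break. The step drawn here, read from left to right, is a 1,4-shift of a hydrogen from the syn alkyl group of a carbonyl oxide to its end oxygen.

Now read the drawing atom by atom. C2 carries O4, and O4 carries O9; O4 has the formal positive charge and O9 the formal negative one. C7 is bonded to C2, holds H7 and bears a carbonyl group of its own. C2 also bears a second chain that ends in another carbonyl group, and that chain stays as it is. As H7 passes to O9, C7-C2 rises to a double bond and C2-O4 drops to a single bond. The product as drawn has no formal charges. At the saddle point between these two structures, the carbonyl group on C7 is s-cis to the forming C7-C2 double bond.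

Your question needs one thing settled at the start. The saddle point and the minima on both sides were optimised at B3LYP-D3(BJ)/def2-SVP, and every other level here is a single point on those geometries. The level is B3LYP-D3(BJ)/def2-SVP in the gas phase and the energies are given in electronic energy, unless something else is named; a barrier is counted from the reactant at its lowest located minimum.

So there are three things to ask. How high is the barrier to moving H7 from C7 to O9? How far does that number differ from level to level on this saddle point? And where does the product stand against the reactant?

Take the shifts ahead of the barriers. One level keeps the basis set of the geometry's own level: going from B3LYP-D3(BJ)/def2-SVP to B3LYP/def2-SVP//B3LYP-D3(BJ)/def2-SVP, in electronic energy in the gas phase, moves the barrier, counted from the reactant at its lowest located minimum, by 0.2 kcal/mol, which counts as about the same. A second level changes both the functional and the basis set: going from B3LYP-D3(BJ)/def2-SVP to PBE0-D3(BJ)/def2-TZVP//B3LYP-D3(BJ)/def2-SVP, in electronic energy in the gas phase, moves the barrier, counted from the reactant at its lowest located minimum, by 0.0 kcal/mol, which counts as about the same. A third level changes both as well: going from B3LYP-D3(BJ)/def2-SVP to ωB97X-D/6-311+G(d,p)//B3LYP-D3(BJ)/def2-SVP, in electronic energy in the gas phase, raises the barrier, counted from the reactant at its lowest located minimum, by 2.5 kcal/mol.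

Now the barriers themselves, in that same order of levels. Passing H7 from C7 to O9 meets a barrier in electronic energy above the reactant at its lowest located minimum at B3LYP-D3(BJ)/def2-SVP in the gas phase that comes to 9.9 kcal/mol. Next stands a barrier in electronic energy above the reactant at its lowest located minimum at B3LYP/def2-SVP//B3LYP-D3(BJ)/def2-SVP in the gas phase that comes to 10.1 kcal/mol. The second of the other levels has a barrier in electronic energy above the reactant at its lowest located minimum at PBE0-D3(BJ)/def2-TZVP//B3LYP-D3(BJ)/def2-SVP in the gas phase that comes to 9.9 kcal/mol. The calculation closes the series with a barrier in electronic energy above the reactant at its lowest located minimum at ωB97X-D/6-311+G(d,p)//B3LYP-D3(BJ)/def2-SVP in the gas phase that comes to 12.5 kcal/mol.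

That leaves the two ends of the step. Setting the product against the reactant brings a reaction energy in electronic energy between the separate, relaxed molecules of the two sides at B3LYP-D3(BJ)/def2-SVP in the gas phase that comes to -27.0 kcal/mol. Next comes a reaction energy in electronic energy between the separate, relaxed molecules of the two sides at B3LYP/def2-SVP//B3LYP-D3(BJ)/def2-SVP in the gas phase that comes to -26.9 kcal/mol. The second of the other levels has a reaction energy in electronic energy between the separate, relaxed molecules of the two sides at PBE0-D3(BJ)/def2-TZVP//B3LYP-D3(BJ)/def2-SVP in the gas phase that comes to -24.2 kcal/mol. The series closes with a reaction energy in electronic energy between the separate, relaxed molecules of the two sides at ωB97X-D/6-311+G(d,p)//B3LYP-D3(BJ)/def2-SVP in the gas phase that comes to -23.6 kcal/mol.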